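`CCC(=O)[C:5](=[CH2:4])[CH2:1][N+:8](C)(C)[O-:9]`

What does swapping the propanoyl group on C5 for a dimethoxymethyl group do to this rearrangement?

Begin with what both reactions share. Each starts from the same three-carbon unit: C4 is a methylene end, doubly bonded to C5, and C5 is singly bonded to C1. C1 carries N8, a positively charged nitrogen with two methyl groups and the negatively charged oxygen O9. The propanoyl reaction, with its labels, is `CCC(=O)[C:5](=[CH2:4])[CH2:1][N+:8](C)(C)[O-:9]>>CCC(=O)[C:5]([CH2:4][O:9][N:8](C)C)=[CH2:1]`, and the dimethoxymethyl partner is `[CH2:4]=[C:5]([CH2:1][N+:8](C)(C)[O-:9])C(OC)OC`. Read the drawing and the same things happen in both: C4-O9 forms, C1-N8 breaks, C5-C1 rises to a double bond and C4-C5 drops to a single bond. Nitrogen stays on O9, and the methylene end is now C1.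

Now for what differs. The varied group sits on C5, the middle carbon of the unit. C5 keeps all its neighbours, and the two carbons that change a partner, C1 and C4, are both bonded to it. The group therefore stands next to both of those reacting carbons. In one member C5 bears a carbonyl carbon with an ethyl group; in the other it bears a carbon with two methoxy groups and a hydrogen.

What happens to the barrier? How far has each bond come at the transition state? Where does each step end?

For the energies, energies are given in electronic energy at ωB97M-V/def2-TZVP//B3LYP-D3(BJ)/def2-SVP in the gas phase and a barrier is counted from the reactant at its lowest located minimum, unless something else is named. On the barrier itself, going from the propanoyl member to the dimethoxymethyl member raises the barrier in electronic energy above the reactant at its lowest located minimum at ωB97M-V/def2-TZVP//B3LYP-D3(BJ)/def2-SVP in the gas phase by 6.2 kcal/mol, from 17.3 kcal/mol to 23.5 kcal/mol.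

Now look at each transition state. Take the breaking bond, C1-N8: how stretched is it in each member? C1-N8 at the transition state of the dimethoxymethyl member, 2.21 Å, is longer than that bond at the transition state of the propanoyl member, 1.96 Å. Then the forming bond, C4-O9, on the other neighbour of C5: how close have its atoms come? C4-O9 at the transition state of the propanoyl member, 1.98 Å, is shorter than that bond at the transition state of the dimethoxymethyl member, 2.12 Å.

Distances alone leave open how far the bonding has changed. Bond orders are Wiberg bond orders in the IAO basis, at B3LYP-D3(BJ)/def2-SVP. Within each member, which bond is further along? At the transition state of the propanoyl member, C1-N8 and C4-O9 are about equally far along, while at the transition state of the dimethoxymethyl member, C1-N8 is further along than C4-O9. Across the pair, the mean share of their change in bond order that the two forming and breaking bonds have made at the transition state of the dimethoxymethyl member, 49%, is larger than that at the transition state of the propanoyl member, 43%. How evenly do the two bonds move? The synchronicity at the transition state of the dimethoxymethyl member, 0.73, is smaller than that at the transition state of the propanoyl member, 0.96. Along the path, the transition state is central in both members.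

Where does each step end? Both products have O9 on C4 and N8 on O9. The reaction energy in electronic energy between the reactant and the product, each at its lowest located minimum at ωB97M-V/def2-TZVP//B3LYP-D3(BJ)/def2-SVP in the gas phase for the propanoyl member, -10.6 kcal/mol, is lower than that for the dimethoxymethyl member, -9.4 kcal/mol.

And how does the barrier go with the C1-N8 distance at the transition state?

In this pair the lower barrier in electronic energy above the reactant at its lowest located minimum at ωB97M-V/def2-TZVP//B3LYP-D3(BJ)/def2-SVP in the gas phase goes with the shorter C1-N8 distance at the transition state.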